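The forecaster reasoned from `COC(=O)CC[S:2]C.C1C[CH:7]([Br:9])C1>>COC(=O)CC[S@+:2](C)[CH:7]1CCC1.[Br-:9]` that S2 would attack C7 from the side opposite Br9. The forecaster judged that turning two neutral molecules into a cation and a bromide ion would be an uphill step. The transition state should then come late on the path. The forecaster argued that attack at a secondary carbon would be slower than at a primary one. It reasoned that a four-membered ring would resist flattening at the point of attack. The forecaster expected only a mild pull on S2 from the ester group. The forecaster concluded that these features would push the barrier up. The forecaster pictured C7-Br9 stretched well past its normal length. It also expected S2-C7 to stay longer than a normal single bond, since sulfur is a large atom.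

The step drawn here, read from left to right, is a bimolecular alkylation of a sulfide by an alkyl halide to a sulfonium salt.

Partner A is `COC(=O)CC[S:2]C`, which bears S2, and partner B is `[Br:9][CH:7]1CCC1`, which bears C7 and Br9.

Partner A has its sulfur between a methyl group and a two-carbon chain that ends in the methyl ester. Partner B is a four-membered ring with one substituent. On the drawing, S2-C7 forms and C7-Br9 breaks, and S2 ends up with three carbons on it and a positive charge. The path has a single stage.

Take the new bond as it stands in the finished sulfonium ion, which has an S2-C7 distance of 1.83 Å at the product end of the path. Back on the path, the optimised structure at the top of the climb has an S2-C7 distance of 2.65 Å at the transition state. The forecast of 2.35 Å for S2-C7 was 0.30 Å too short.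

Now the bond to bromine, which starts out with a C7-Br9 distance of 1.99 Å at the reactant end of the path. The same optimised structure has a C7-Br9 distance of 2.69 Å at the transition state. The forecast of 2.55 Å for C7-Br9 was 0.14 Å too short, which counts as a hit.

Distances alone leave open how much bonding is present at that point. Bond orders are Wiberg bond orders in the IAO basis and charges are IAO charges, at B3LYP-D3(BJ)/ma-def2-SVP (with p functions on hydrogen). The calculation has S2-C7 with a bond order of 0.30 at the transition state and C7-Br9 with a bond order of 0.36. S2-C7 has made 31% of its change in bond order, and C7-Br9 has made 63% of its change in bond order. On average the two forming and breaking bonds stand at 47% of their change in bond order. The blind forecast that the transition state would be late does not hold: this is a central transition state.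

A chemist also wants to know where the electrons have gone. Bromine carries -0.16 e on Br9 at the reactant end of the path, and the calculation then has -0.72 e on Br9 at the transition state. Sulfur carries 0.04 e on S2 at the reactant end of the path, and the calculation then has 0.22 e on S2 at the transition state. Partner A has given up 0.25 e of charge at the transition state, and partner B has taken up 0.25 e of charge at the transition state.

That leaves the cost of the step, and with it the convention for the energies: barriers are counted from the separated molecules; unless something else is named they are given in electronic energy, in a conductor-like polarizable continuum model of acetonitrile, at ωB97M-V/def2-TZVP//B3LYP-D3(BJ)/ma-def2-SVP (with p functions on hydrogen); the geometries were optimised in that medium too. Start with the orbitals of the separated molecules. The gap from the HOMO of partner A to the LUMO of partner B at B3LYP-D3(BJ)/ma-def2-SVP (with p functions on hydrogen), 5.9 eV, is smaller than the gap from the HOMO of partner B to the LUMO of partner A at B3LYP-D3(BJ)/ma-def2-SVP (with p functions on hydrogen), 7.2 eV.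

Next comes the price of bending each molecule into the shape it has at the top of the climb. Partner A needs 0.2 kcal/mol of electronic energy to distort partner A into its transition-state shape at B3LYP-D3(BJ)/ma-def2-SVP (with p functions on hydrogen) in a conductor-like polarizable continuum model of acetonitrile. Partner B needs 25.6 kcal/mol of electronic energy to distort partner B into its transition-state shape at B3LYP-D3(BJ)/ma-def2-SVP (with p functions on hydrogen) in a conductor-like polarizable continuum model of acetonitrile. Pairing the two up brings an electronic interaction energy of -10.8 kcal/mol between the two distorted partners at the transition state at B3LYP-D3(BJ)/ma-def2-SVP (with p functions on hydrogen) in a conductor-like polarizable continuum model of acetonitrile. The 0.2 kcal/mol of electronic energy to distort partner A, the 25.6 kcal/mol of electronic energy to distort partner B and the electronic interaction energy of -10.8 kcal/mol between them add up to the barrier of 15.0 kcal/mol in electronic energy above the separated molecules at B3LYP-D3(BJ)/ma-def2-SVP (with p functions on hydrogen) in a conductor-like polarizable continuum model of acetonitrile.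

The final word on the climb is a barrier in electronic energy above the separated molecules at ωB97M-V/def2-TZVP//B3LYP-D3(BJ)/ma-def2-SVP (with p functions on hydrogen) in a conductor-like polarizable continuum model of acetonitrile that comes to 22.1 kcal/mol. The blind forecast of 28.0 kcal/mol for the barrier in electronic energy above the separated molecules at ωB97M-V/def2-TZVP//B3LYP-D3(BJ)/ma-def2-SVP (with p functions on hydrogen) in a conductor-like polarizable continuum model of acetonitrile was 5.9 kcal/mol too high.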